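`COCc1cccc([C:6]#[N+:8][S-:4])c1.[CH:2]#[CH:3]>>COCc1cccc(-[c:6]2[n:8][s:4][cH:3][cH:2]2)c1`

`CC(=O)c1cccc([C:6]#[N+:8][S-:4])c1.[CH:2]#[CH:3]>>CC(=O)c1cccc(-[c:6]2[n:8][s:4][cH:3][cH:2]2)c1`

Taken from left to right as drawn, each of the two reactions is a 1,3-dipolar cycloaddition of a nitrile sulfide to an alkyne.

A single group separates the two reactions: the methoxymethyl member carries a methoxymethyl group on its benzene ring where the acetyl member carries an acetyl group. The left-hand side of each reaction holds two molecules. One is acetylene, with C2 and C3 joined by a triple bond. The other is the substituted nitrile sulfide, in which the ring bears C6, C6 is triply bonded to N8, and N8 is bonded to S4; N8 carries a formal positive charge and S4 a formal negative one. The right-hand side of each reaction holds one molecule, in which C6, N8, S4, C3 and C2 form a five-membered ring. Two bonds are new in both reactions, C6-C2 and S4-C3. No bond is gone: C6-N8 and C2-C3 both remain as ring bonds, and neither is still triple. The formal charges on N8 and S4 are absent on the right-hand side. On both sides, one ring carbon stands between the benzene carbon bearing the changed group and the benzene carbon bearing C6. The group therefore sits further off, neither on an atom whose bonds change nor next to one.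

Reaction energies are ranked with their signs, the more negative being the lower, and not ranked at 1.0 kcal/mol or less apart; the same structures, those optimised at B3LYP-D3(BJ)/def2-SVP, are used at both levels; only the level changes; the reaction energies stay electronic and in the gas phase; for both members the reaction energy is taken between the separate, relaxed molecules of the two sides, right-hand side less left-hand side.

At B3LYP/def2-SVP, -76.4 kcal/mol is computed as the reaction energy of the methoxymethyl member, -77.8 kcal/mol as that of the acetyl member: the acetyl member is lower in reaction energy by 1.4 kcal/mol.

The methoxymethyl member's reaction energy at B3LYP-D3(BJ)/def2-SVP amounts to -82.6 kcal/mol, the acetyl member's to -83.9 kcal/mol, so that the acetyl member lies 1.3 kcal/mol lower.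

Run the acetyl member's reaction forwards and the methoxymethyl member's backwards, on paper: the energy of that exchange is the acetyl member's reaction energy less the methoxymethyl member's.

On going from B3LYP/def2-SVP to B3LYP-D3(BJ)/def2-SVP the reaction energy of the methoxymethyl member shifts by -6.2 kcal/mol, the one of the acetyl member by -6.1 kcal/mol; with its sign, the difference is -1.4 kcal/mol before and -1.3 kcal/mol after the change, 0.1 kcal/mol apart.

For 434 counted pairs from 325 reactions of the class, signs aside, the median is 8.4 kcal/mol for a reaction energy's shift and 0.3 kcal/mol for a difference's change, and 0.9 kcal/mol bounds the change in eight pairs out of ten; ranking is possible at B3LYP/def2-SVP for 262 pairs: at B3LYP-D3(BJ)/def2-SVP the ranking comes out the same in 212, opposite in none, too close to call in 50; the pairs counted for the class include this pair.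

In the case of one more pair from this class, the difference at B3LYP/def2-SVP is kept as the estimate at B3LYP-D3(BJ)/def2-SVP, with 0.9 kcal/mol either way covering eight cases out of ten; the ranking is kept in 212 of 262 ranked pairs; for a single reaction energy the median shift is 8.4 kcal/mol: at least twice a difference's 0.3 kcal/mol; what is measured is the change of level, not the error of either level.

The rule, applied to this pair, misses by 0.1 kcal/mol, within the 0.9 kcal/mol allowed; the acetyl member stays the lower member, at B3LYP/def2-SVP and at B3LYP-D3(BJ)/def2-SVP.

How often such an estimate holds was counted on some computed cases of the class; for further cases it may hold less often.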